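I begin with the groups on the drawing: `c1(ccc(cc1)[N+]([O-])=O)NC(=O)N(c1ccnc[c:2]1)C[CH:6]=[CH2:4]>>[c:2]12c(N(C(=O)Nc3ccc(cc3)[N+](=O)[O-])C[CH:6][CH2:4]2)ccnc1`. C2 is a carbon of the nitrogen-containing ring. It carries an unpaired electron and no hydrogen. One neighbour of C2 bears a nitrogen attached to the carbonyl group. That same nitrogen carries the allyl group. The carbonyl carbon also carries a second nitrogen, and that one bears the nitrophenyl group. I turn to the allyl group. C6 is its inner alkene carbon, with one hydrogen and a methylene link to the nitrogen. C4 is its terminal methylene end, with two hydrogens.

Now the bonds. C4-C2 forms. No bond breaks as drawn. C4-C6 drops to a single bond. In the product, the unpaired electron stands on C6. The change drawn is an attack of an aryl radical on an allyl group that closes a six-membered ring.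

I have two questions for the transition state. How far apart are C4 and C2 there? What does C4-C6 look like there? The calculation yields C4-C2 measuring 2.33 Å at the saddle, alongside a C4-C6 distance of 1.34 Å at the saddle. I set the alkene bond beside its other two pictures: a C4-C6 distance of 1.32 Å at the start of the path and a C4-C6 distance of 1.49 Å at the product end. For the new bond, I note C4-C2 at 1.51 Å in the path's last minimum.

How high does the barrier lie, and where does the step finish? I fix the terms now: counting starts at the path's first minimum, with gas-phase electronic energy. Behind both geometries and energies stands OrbMol v2, a neural network potential. The calculation yields a 5.0 kcal/mol barrier for closing C4-C2. For the whole step, I get a reaction energy that comes to -40.4 kcal/mol between the two end minima. The path started from one initial conformer. The potential aims to copy ωB97M-V/def2-TZVPD.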